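`O/[CH:3]=[C:6](/O)[CH:1]=[CH2:4]`

Ring first: at the saddle point the reacting atoms C3, C6, C1 and C4 form a ring of four atoms, and every bond that changes lies in it. The whole step is `O/[CH:3]=[C:6](/O)[CH:1]=[CH2:4]>>O[CH:3]1[CH2:4][CH:1]=[C:6]1O`.

Reading the open-chain reactant `O/[CH:3]=[C:6](/O)[CH:1]=[CH2:4]`: C3 carries a hydroxyl group and is double-bonded to C6. C6 carries the second hydroxyl group and is singly bonded to C1. C1 is double-bonded to the terminal methylene carbon C4. So C3 and C4 are the two ends of a four-carbon chain, and joining them gives the cyclobutene `O[CH:3]1[CH2:4][CH:1]=[C:6]1O`.

Bond by bond, from the drawings. C3-C4 forms and is the only new bond. C6-C3 drops to a single bond. C6-C1 rises to a double bond. C1-C4 drops to a single bond. Both hydroxyl groups stay on their carbons, and no bond to hydrogen or oxygen is touched.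

The saddle point and the minima on both sides were optimised at B3LYP-D3(BJ)/def2-SVP. Every other level is a single point on those geometries, so the structures stay fixed and only the energy evaluation differs.

Questions to keep open while reading on. How high is the barrier for closing this chain? How much does that number move when the level is swapped? Does the reaction energy move as well?

Convention for these notes: what follows is electronic energy at B3LYP-D3(BJ)/def2-SVP in the gas phase wherever nothing else is named, with each barrier counted from the minimum at the reactant end of the path.

Barriers, taking the levels in turn: on the geometries optimised at B3LYP-D3(BJ)/def2-SVP, the saddle point's and those of the minima on both sides, the barrier in electronic energy above the minimum at the reactant end of the path in the gas phase comes to 47.6 kcal/mol at B3LYP-D3(BJ)/def2-SVP, 49.2 kcal/mol at M06-2X/def2-TZVP and 47.8 kcal/mol at ωB97M-V/def2-TZVP.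

Reaction energies next, same order of levels. At the geometry's own level the calculation gives a reaction energy in electronic energy between the minima at the two ends of the path at B3LYP-D3(BJ)/def2-SVP in the gas phase that comes to 6.7 kcal/mol. The second level gives a reaction energy in electronic energy between the minima at the two ends of the path at M06-2X/def2-TZVP//B3LYP-D3(BJ)/def2-SVP in the gas phase that comes to 3.6 kcal/mol. The third level gives a reaction energy in electronic energy between the minima at the two ends of the path at ωB97M-V/def2-TZVP//B3LYP-D3(BJ)/def2-SVP in the gas phase that comes to 2.1 kcal/mol.

Now the shifts of the barrier against the geometry's own level. For the second level, going from B3LYP-D3(BJ)/def2-SVP to M06-2X/def2-TZVP//B3LYP-D3(BJ)/def2-SVP, in electronic energy in the gas phase, raises the barrier, counted from the minimum at the reactant end of the path, by 1.6 kcal/mol. For the third level, going from B3LYP-D3(BJ)/def2-SVP to ωB97M-V/def2-TZVP//B3LYP-D3(BJ)/def2-SVP, in electronic energy in the gas phase, moves the barrier, counted from the minimum at the reactant end of the path, by 0.2 kcal/mol, which counts as about the same.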